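I start with what is drawn. Here is one partner: `Clc1ccc([CH:7]=[N+:9]=[N-:1])cc1`. C7 carries one hydrogen and the chloroaryl ring. C7 is joined to N9, and N9 is joined to the terminal nitrogen N1. N9 bears the formal plus charge and N1 bears the formal minus charge. Here is the other partner: `C[C:6]#[C:5]C(F)F`. C5 carries the difluoromethyl group. C6 carries the methyl group. C5 and C6 share a triple bond.

Now the fork. The chain C7, N9, N1 has two ends, and the alkyne has two carbons. Each end must find one carbon, and there are two ways to pair them. I write down the first way: `Clc1ccc([CH:7]=[N+:9]=[N-:1])cc1.C[C:6]#[C:5]C(F)F>>C[C:6]1=[C:5](C(F)F)[N:1]=[N:9][C@H:7]1c1ccc(Cl)cc1`. Path 1 forms C7-C6 and N1-C5. I write down the second way: `Clc1ccc([CH:7]=[N+:9]=[N-:1])cc1.C[C:6]#[C:5]C(F)F>>C[C:6]1=[C:5](C(F)F)[C@@H:7](c2ccc(Cl)cc2)[N:9]=[N:1]1`. Path 2 forms C7-C5 and N1-C6. I count the product ring on each side and get five atoms both times. On both paths C7-N9 drops to a single bond. On both paths the triple bond between C5 and C6 becomes a double bond. The two products differ in one thing: the carbon that stands next to C7.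

From the structures alone, one would expect a preference between these two pairings. The forecaster reasoned that C7 would be the nucleophilic end of the chain and that N1 would be the electrophilic end. The forecaster reasoned that the difluoromethyl group would pull electron density from C5. It reasoned that the lowest unoccupied orbital of the alkyne would then have its larger coefficient on C6. The forecaster expected that the large coefficients would pair up as C7 with C6 and N1 with C5. Path 2 would be a poorer orbital match. The forecaster argued that path 1 would also keep the aryl group away from the difluoromethyl group. On path 2 those two groups should approach each other directly. The forecaster judged that the polarization of the alkyne would be moderate. The forecaster expected that path 1 would have the lower barrier and that the gap would be clear but not huge.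

Energies are given in electronic energy at ωB97M-V/def2-TZVP//B3LYP-D3(BJ)/def2-SVP in the gas phase and a barrier is counted from the complex of the two partners, unless something else is named. The blind forecast that path 1 would have the lower barrier does not hold: the barrier in electronic energy above the complex of the two partners at ωB97M-V/def2-TZVP//B3LYP-D3(BJ)/def2-SVP in the gas phase on path 1, 21.0 kcal/mol, is higher than that on path 2, 19.3 kcal/mol. As for the size of the gap, the blind forecast of 2.5 kcal/mol for the gap by which path 1 would lie below the other, both barriers taken in electronic energy above the complex of the two partners at ωB97M-V/def2-TZVP//B3LYP-D3(BJ)/def2-SVP in the gas phase, came out 4.2 kcal/mol too large.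

I go to the saddle points now. Each one holds the reacting atoms in a ring of five atoms. The bond orders are of Wiberg's kind, in the IAO basis, at B3LYP-D3(BJ)/def2-SVP. I take path 1 and look at its two new bonds. C7-C6 stands at 29% of its change in bond order at the transition state of path 1, and N1-C5 stands at 24% of its change in bond order. I do the same for path 2. C7-C5 stands at 28% of its change in bond order at the transition state of path 2, and N1-C6 stands at 24% of its change in bond order. I set the two saddle points side by side, and the two paths are about the same in the mean share of their change in bond order that the two forming bonds have made and the synchronicity, all at the transition state. Their place on the path is settled too: the transition state is early in both paths.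

Now I commit to the verdict on the barriers. Path 2 is favoured over path 1, of the paths computed, and the barrier in electronic energy above the complex of the two partners at ωB97M-V/def2-TZVP//B3LYP-D3(BJ)/def2-SVP in the gas phase of path 2 lies 1.7 kcal/mol below that of path 1.

I turn to the ends of the two paths. The reaction energy in electronic energy between the minima at the two ends of the path at ωB97M-V/def2-TZVP//B3LYP-D3(BJ)/def2-SVP in the gas phase on path 1, -48.3 kcal/mol, and that on path 2, -49.0 kcal/mol, are about the same.

One more pair of numbers remains. Path 1 has a 20.4 kcal/mol barrier in electronic energy above the complex of the two partners at B3LYP-D3(BJ)/def2-SVP in the gas phase on path 1. Path 2 has a 17.5 kcal/mol barrier in electronic energy above the complex of the two partners at B3LYP-D3(BJ)/def2-SVP in the gas phase on path 2.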